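`N#CC[N:2]=[N+:4]=[N-:3].C[C:9]#[C:7]C#N>>C[c:9]1[n:2](CC#N)[n:4][n:3][c:7]1C#N`

`N#CC[N:2]=[N+:4]=[N-:3].CC[C:7]#[C:9]C>>CC[c:7]1[n:3][n:4][n:2](CC#N)[c:9]1C`

Read from left to right, both reactions drawn here are of one class: each is a 1,3-dipolar cycloaddition of an azide to an alkyne.

Both reactions start from the same azide, `N#CC[N:2]=[N+:4]=[N-:3]`: a chain of three nitrogens with N2 at the substituted end, N4 in the middle and N3 at the free end. N2 carries a cyanomethyl group, and that group stays untouched throughout. Both alkynes also carry a methyl group on C9. The cyano member and the ethyl member make the same new bonds: N2-C9 forms and N3-C7 forms. No bond breaks as drawn; the C9-C7 bond and the N2-N4 and N4-N3 bonds all end up inside the new ring.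

The one change is the group on C7. The cyano member uses `C[C:9]#[C:7]C#N`, with a cyano group on C7, and the ethyl member uses `C[C:9]#[C:7]CC`, with an ethyl group on C7. In both cases the group sits directly on a reacting atom, one that takes on a new bond to N3.

The cyano member gives `C[c:9]1[c:7](C#N)[n:3][n:4][n:2]1CC#N` and the ethyl member gives `CC[c:7]1[n:3][n:4][n:2](CC#N)[c:9]1C`. Each product is a triazole, a five-membered ring of three nitrogens and two carbons, with N3 and N4 bearing no substituent.

For either member a barrier is the height above the separated molecules; no lower barrier is named where the two lie within 1.0 kcal/mol; one set of geometries, from the gas phase, serves both media; electronic energy and the level B3LYP-D3(BJ)/def2-SVP apply to every barrier here.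

The cyano member comes to a barrier of 15.6 kcal/mol in the gas phase, the ethyl member to one of 13.7 kcal/mol; between the two lies a gap of 1.9 kcal/mol, the ethyl member being the lower.

In a conductor-like polarizable continuum model of acetonitrile one finds a barrier of 15.2 kcal/mol for the cyano member and of 15.8 kcal/mol for the ethyl member: the two lie 0.6 kcal/mol apart, too close to call.

The cyano member's barrier moves by -0.4 kcal/mol from the gas phase to the conductor-like model of acetonitrile, the ethyl member's by +2.1 kcal/mol; the ethyl member's barrier less the cyano member's makes a gap of -1.9 kcal/mol before the change and of +0.6 kcal/mol after, a move of 2.5 kcal/mol.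

Taking the counted pairs of the class together, 420 pairs of 327 reactions, 2.0 kcal/mol is the median size of a barrier's move and 0.3 kcal/mol that of a gap's; eight of ten gaps move by 0.8 kcal/mol or less; where the gap is called in the gas phase, in 226 pairs, the order holds in the conductor-like model of acetonitrile in 185, turns in none and is too close to call in 41; the count takes in this pair too.

Should a further pair of this class come up, carry the gap over from the gas phase to the conductor-like model of acetonitrile unchanged and allow 0.8 kcal/mol, which covers eight cases of ten; a barrier by itself moves by 2.0 kcal/mol in the median, at least twice as far as a gap (0.3 kcal/mol); these numbers leave aside how near the continuum model comes to the truth.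

This pair's gap moves by 2.5 kcal/mol, beyond the allowance of 0.8 kcal/mol; the order of the two is called in the gas phase and too close to call in the conductor-like model of acetonitrile.

How often such an estimate holds was counted on some computed cases of the class; for further cases it may hold less often.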